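The reaction `COC[C@@H:8]1[CH2:3][CH:5]=[N:1]1>>COC/[CH:8]=[N:1]/[CH:5]=[CH2:3]` starts from a ring whose one substituent, a methoxymethyl group, sits on C8. Besides that group, C8 carries one hydrogen and is bonded to N1 and to the methylene carbon C3. Next to C3 stands C5, a carbon with one hydrogen, and C5 is joined to N1 by the double bond of a cyclic imine. The ring holds four atoms: N1, C5, C3 and C8. The ether oxygen stands two bonds away from C8, and the methoxymethyl group appears unchanged on the right of the arrow, still attached to C8.

Reading the two sides atom by atom gives the bond changes. On the right the four ring atoms form an open chain running C8, N1, C5, C3, so the ring has gone. C3 and C8 are bonded on the left and apart on the right, so C3-C8 breaks. No bond forms between atoms that were apart, and the other changes are changes of order in bonds that remain. C3-C5 rises to a double bond, N1-C8 rises to a double bond, and C5-N1 drops to a single bond. The one double bond of the reactant has become two double bonds, linked through the single bond C5-N1. C3 ends as a terminal methylene group, and C8 ends as an imine carbon. C3, C5 and C8 each carry as many hydrogens on the right as on the left, so no hydrogen shifts in this step. C8 is a stereocentre as drawn in the reactant, and the product has none.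

How high is the barrier to this ring opening?

Energies are electronic, at B3LYP-D3(BJ)/def2-SVP; the barrier is counted from the minimum at the reactant end of the path; each number in a solvent rests on single points at the gas-phase geometries and is set against the gas phase; 0.5 kcal/mol or less counts as about the same. The calculation finds a barrier of 31.7 kcal/mol in the gas phase. The bond that breaks has C8, the carbon bearing the methoxymethyl group, as one of its two ends. Acetonitrile raises the barrier by 0.2 kcal/mol in the conductor-like model and raises it by 1.1 kcal/mol in SMD: the first counts as about the same as in the gas phase. Toluene raises the barrier by 0.1 kcal/mol in the conductor-like model and raises it by 0.9 kcal/mol in SMD: the first counts as about the same as in the gas phase. Between the two solvents in the conductor-like model the barrier differs by 0.1 kcal/mol, which counts as about the same. By charge is meant the IAO charge. The labelled atoms are N1, C3, C5 and C8 of the ring as drawn in the reactant: C3-C8 breaks, C3-C5 rises to a double bond, N1-C8 rises to a double bond, and C5-N1 drops to a single bond. At the transition state the labelled atoms bear about as much charge, signs aside, as at the reactant end of the path. Of every 100 steps computed alike whose labelled atoms bear about as much charge, signs aside, at the transition state, acetonitrile in the conductor-like model lowers the barrier in 51, leaves it about the same in 33 and raises it in 16: this step is one of the 33 with about the same barrier; in SMD acetonitrile raises this step's barrier.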